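For `CC/[N:5]=[CH:2]/[C:3](C(=O)OC)=[N+:4]=[N-:9]>>CC[n:5]1[cH:2][c:3](C(=O)OC)[n:4][n:9]1`, the bond to make is N5-N9, and no bond breaks outright. The step drawn here, read from left to right, is a ring closure of an alpha-diazoimine to a 1,2,3-triazole. Notes on the left-hand molecule: it is an open chain, with the reacting atoms running N5, C2, C3, N4, N9. N5 is the imine nitrogen and carries an ethyl group through its methylene carbon. C2 is the imine carbon and bears one hydrogen. C3 is the diazo carbon and bears the methyl ester group. N4 is the middle atom of the diazo unit, with the formal plus charge. N9 is its terminal atom, with the formal minus charge, and has no bonded partner other than N4. Now the change: closing N5-N9 joins the terminal diazo nitrogen to the imine nitrogen and gives a five-membered ring containing all five of these atoms. The drawn double bonds N5-C2 and C3-N4 drop to single bonds, and C2-C3 rises to a double bond. Neither formal charge remains in the neutral triazole on the right. Barriers are told in electronic energy, at B3LYP-D3(BJ)/def2-SVP; the zero of every barrier is the reactant at its lowest located minimum; a solvent model enters by single points alone, on the geometries optimised in the gas phase. This step's barrier is 6.9 kcal/mol in a conductor-like polarizable continuum model of acetonitrile and 6.4 kcal/mol in the SMD (solvation model based on density) continuum model of acetonitrile: the change of model shifts the barrier by -0.5 kcal/mol. Across the 92 steps counted in this class, the median shift of the barrier is -0.6 kcal/mol; eight of ten lie between -0.7 kcal/mol and -0.4 kcal/mol; this step is one of the counted; it lies within that span. Turning to a further step of this class, its barrier in the conductor-like model of acetonitrile less 0.6 kcal/mol stands for the one in the SMD model of acetonitrile, in most cases within 0.2 kcal/mol (so far does the span reach from its median); the margin is as wide as the shift scatters in the class and says nothing of a model's accuracy. Carried out on this step, the rule gives 6.9 kcal/mol less 0.6 kcal/mol, that is 6.3 kcal/mol; the barrier computed in the SMD model of acetonitrile is 6.4 kcal/mol; the gap, 0.1 kcal/mol, lies inside the margin; without the 0.6 kcal/mol of the rule the gap is 0.5 kcal/mol.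

How often such an estimate holds was counted on some computed cases of the class; for further cases it may hold less often.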